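Which groups sit on or next to the reacting atoms in the reaction as drawn, `F[C:5]F.O=C(C(F)(F)F)[C:8]1=[CH:2]CCC1>>O=C(C(F)(F)F)[C@@:8]12CCC[C@@H:2]1[C:5]2(F)F`?

As drawn, from left to right, this step is an addition of a singlet carbene to an alkene (cyclopropanation).

What does each reactant bring? The carbene `F[C:5]F` is a single carbon, C5, that carries two fluorine atoms. The alkene `O=C(C(F)(F)F)[C:8]1=[CH:2]CCC1` is a cyclopentene with a ketone on its ring. Its double bond is C8-C2. C8 carries the trifluoroacetyl group, a carbonyl whose carbon also bears the trifluoromethyl group. C2 carries one hydrogen atom. Beyond these, each of the two alkene carbons has a methylene group as its ring neighbour.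

What stands on the product side? The single molecule `O=C(C(F)(F)F)[C@@:8]12CCC[C@@H:2]1[C:5]2(F)F` is bicyclic, with a three-membered ring fused to a five-membered ring. The atoms C5, C8 and C2 are the corners of the triangle, and the edge C8-C2 belongs to both rings. C8 and C2 are drawn as stereocentres.

Which bonds are new, and which are gone? Two bonds form: C5-C8 and C5-C2. C8-C2 drops to a single bond. No bond breaks.

Electronic energies in the gas phase are used throughout; a reaction energy is the difference between the separate, relaxed molecules of the two sides; the geometries come from B3LYP-D3(BJ)/def2-SVP and stay the same at both levels. From B3LYP/def2-SVP to B3LYP-D3(BJ)/def2-SVP this step's reaction energy goes from -47.7 kcal/mol to -52.1 kcal/mol: a shift of -4.4 kcal/mol. For this class (134 counted steps), the same change of level shifts the reaction energy by -4.2 kcal/mol in the median, by -7.1 kcal/mol to -3.4 kcal/mol in eight of ten; this step, one of those counted, lies inside that span. With a further step of this class in hand, take 4.2 kcal/mol off its reaction energy at B3LYP/def2-SVP to estimate the one at B3LYP-D3(BJ)/def2-SVP, give or take 2.9 kcal/mol (how far that span reaches from its median); the margin tells how well the one level can stand in for the other in this class, not how accurate either is. This step by the rule: -47.7 kcal/mol less 4.2 kcal/mol comes to -51.9 kcal/mol; at B3LYP-D3(BJ)/def2-SVP the calculation gives -52.1 kcal/mol, 0.2 kcal/mol away, inside the margin.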